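A: Start from `C[C:9](=[C:4]=[NH:3])[C:7](=[O:2])[C:8]#N`. C9 carries a methyl group, the cumulated C4 with its imine nitrogen N3, and the carbonyl carbon C7. C7 bears O2 and the cyano carbon C8.

B: And the product, `[H]/N=C(/C#N)C(C)=C=O`?

A: There the cyano group stands on C4. C8-C4 forms and C7-C8 breaks. As drawn, C7-C9 rises to a double bond, and C9-C4 drops to a single bond. A ketenimine with an acyl cyanide arm turns into a ketene with an imine arm.

B: Which atoms make up the ring at the saddle point?

A: C8, C4, C9 and C7: four of the six labelled atoms form a ring there, and a bond that changes only in its computed order lies outside it.

B: At which level were the structures found?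

A: The saddle point and the minima on both sides were optimised at B3LYP-D3(BJ)/def2-SVP. The other levels are single points on those structures.

B: Then two questions. How high is the barrier for moving a cyano group across this ring? And how much does the answer depend on the level that is asked?

A: The convention comes before any energy: barriers are counted from the minimum at the reactant end of the path; unless something else is named they are given in electronic energy, in the gas phase, at B3LYP-D3(BJ)/def2-SVP. For the shift of the cyano group the calculation finds a barrier of 44.0 kcal/mol in electronic energy above the minimum at the reactant end of the path at B3LYP-D3(BJ)/def2-SVP in the gas phase.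

B: And between the two ends?

A: The optimised minima yield a reaction energy of -2.4 kcal/mol in electronic energy between the minima at the two ends of the path at B3LYP-D3(BJ)/def2-SVP in the gas phase.

B: What does the dispersion term do?

A: With that term left out, the step has a barrier of 44.1 kcal/mol in electronic energy above the minimum at the reactant end of the path at B3LYP/def2-SVP//B3LYP-D3(BJ)/def2-SVP in the gas phase. At B3LYP-D3(BJ)/def2-SVP, in electronic energy, the D3(BJ) dispersion term moves the barrier, counted from the minimum at the reactant end of the path, by 0.1 kcal/mol, which counts as about the same.

B: Now the levels with the other basis set.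

A: One of them assigns to the step a barrier of 49.7 kcal/mol in electronic energy above the minimum at the reactant end of the path at M06-2X/def2-TZVP//B3LYP-D3(BJ)/def2-SVP in the gas phase. Set against B3LYP-D3(BJ)/def2-SVP, M06-2X/def2-TZVP//B3LYP-D3(BJ)/def2-SVP raises the barrier, counted from the minimum at the reactant end of the path, by 5.6 kcal/mol, both in electronic energy in the gas phase. Its value for the two ends is a reaction energy of -3.3 kcal/mol in electronic energy between the minima at the two ends of the path at M06-2X/def2-TZVP//B3LYP-D3(BJ)/def2-SVP in the gas phase.

B: And the remaining one?

A: For the two ends it has a reaction energy of -3.5 kcal/mol in electronic energy between the minima at the two ends of the path at ωB97M-V/def2-TZVP//B3LYP-D3(BJ)/def2-SVP in the gas phase. The cyano shift comes with a barrier of 48.4 kcal/mol in electronic energy above the minimum at the reactant end of the path at ωB97M-V/def2-TZVP//B3LYP-D3(BJ)/def2-SVP in the gas phase. Set against B3LYP-D3(BJ)/def2-SVP, ωB97M-V/def2-TZVP//B3LYP-D3(BJ)/def2-SVP raises the barrier, counted from the minimum at the reactant end of the path, by 4.4 kcal/mol, both in electronic energy in the gas phase.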